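`O=[c:5]1[o:2][c:4](-c2ccccc2)[n:7][n:8]1C(F)(F)F`

What happens to the bonds of this ring when carbon dioxide leaves, and how high is the barrier?

Let us begin with the groups as drawn. C4 carries a phenyl ring, N8 carries a trifluoromethyl group, and C5 carries the carbonyl oxygen. These three groups stand on a five-membered ring of C4, O2, C5, N8 and N7, with O2 between the two carbons and the two nitrogens next to each other. Written out with its labels, the reaction is `O=[c:5]1[o:2][c:4](-c2ccccc2)[n:7][n:8]1C(F)(F)F>>O=[C:5]=[O:2].FC(F)(F)[N-:8][N+:7]#[C:4]c1ccccc1`.

The step drawn here, read from left to right, is a loss of carbon dioxide from a 1,3,4-oxadiazol-2(3H)-one to a nitrile imine.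

One molecule goes in and two come out. One product is `O=[C:5]=[O:2]`, which holds C5, O2 and the carbonyl oxygen. The other is `FC(F)(F)[N-:8][N+:7]#[C:4]c1ccccc1`, which holds C4, N7, N8 and both substituents. Two bonds of the ring break: C4-O2, which joins the ring oxygen to the carbon bearing the phenyl ring, and N8-C5, which joins the nitrogen bearing the trifluoromethyl group to the carbonyl carbon. Cutting these two divides the ring into a two-atom part, C5 and O2, and a three-atom part, C4, N7 and N8. No new connection appears between atoms that were apart in the ring.

C5-O2 rises to a double bond, so C5 now bears two double bonds to oxygen. C4-N7, a double bond in the ring as drawn, is a triple bond in the open product, where C4 bears the phenyl ring and N7. N7 carries a formal positive charge, and N8, bonded to N7 and the trifluoromethyl group, carries a formal negative charge.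

Both barriers count from the reactant at its lowest located minimum, at B3LYP-D3(BJ)/def2-SVP, with geometries and harmonic frequencies of that level, as an ideal gas at 298.15 K and 1 atm; in this class one molecule passes through the saddle point. Added here are the changes in zero-point energy and thermal enthalpy and the entropy term, which is minus the temperature times the change in entropy. This reaction's barrier: 49.6 kcal/mol in electronic energy, 45.6 kcal/mol in free energy; the correction is -4.0 kcal/mol. One molecule keeps its translation and nearly all its rotation: the entropy term alone comes to -1.6 kcal/mol. 83 reactions of the class are counted: their median correction is -5.0 kcal/mol, and four of five run from -5.7 kcal/mol to -4.2 kcal/mol; here it lies over that range. Taking 5.0 kcal/mol off the electronic barrier of each of these reactions gave the one in free energy to within 0.8 kcal/mol in at least four cases in five: the margin to keep. For this reaction the median correction gives 44.6 kcal/mol, the computed barrier 45.6 kcal/mol: a gap of 1.0 kcal/mol, outside the margin.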